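Which bonds have to be made and which broken in `C[C:8]#[N+:9][O-:3].O=C1CC[CH:7]=[C:1]1Br>>C[C:8]1=[N:9][O:3][C@@H:7]2CCC(=O)[C@:1]12Br`?

As drawn, from left to right, this step is a 1,3-dipolar cycloaddition of a nitrile oxide to an alkene. Two bonds have to be made, C8-C1 and O3-C7, and no bond is broken outright. The nitrile oxide carries a methyl group on C8, and its chain of atoms runs from C8 through N9 to O3, with a positive formal charge on N9 and a negative one on O3. The other partner is a ketone whose ring holds five carbon atoms. Its double bond joins C1 and C7: C1 carries the bromine and is bonded to the carbonyl carbon, while C7 carries one hydrogen and is bonded to a ring methylene. C8-N9 drops from a triple to a double bond, and C1-C7 drops to a single bond. N9 and O3 carry no formal charge in the product. The product has a new ring made of C8, N9, O3, C7 and C1, and this ring shares C1-C7 with the ring of the ketone. C1 and C7 are drawn there as stereocentres.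

Each barrier stands above the separated molecules; barriers are told in electronic energy, at B3LYP-D3(BJ)/def2-SVP; the geometries are those optimised in the gas phase, and a solvent model enters by single-point energies on them. This step's barrier stands at 5.9 kcal/mol in the gas phase and at 9.9 kcal/mol in a conductor-like polarizable continuum model of acetonitrile, and the shift is +4.0 kcal/mol. Taking the 1,540 counted steps of the class together, the median of the shifts is +1.6 kcal/mol, and +0.8 kcal/mol to +3.0 kcal/mol is the span of eight in ten; this step, itself counted, lies above that span. Turning to a further step of this class, to get the barrier in the conductor-like model of acetonitrile, add 1.6 kcal/mol to the one in the gas phase, the margin being 1.4 kcal/mol, the span's greatest distance from the median; no error of a continuum model is in that margin, only the spread of the shift; at 1.4 kcal/mol the margin is over half of the median's 1.6 kcal/mol: the rule says which way the barrier shifts rather than how far. Taking this step as the case, 5.9 kcal/mol plus 1.6 kcal/mol is 7.5 kcal/mol, beside 9.9 kcal/mol computed in the conductor-like model of acetonitrile, a distance of 2.4 kcal/mol, outside the margin; had nothing been added, 4.0 kcal/mol would lie between the two.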